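`N/[CH:7]=[C:3](/O)[N:8](N)[CH:6]=O`

Ring first: at the saddle point the reacting atoms C3, N8, C6 and C7 form a ring of four atoms. The step as drawn: `N/[CH:7]=[C:3](/O)[N:8](N)[CH:6]=O>>N[CH:7]([CH:6]=O)/[C:3](O)=[N:8]/N`. A class here gathers steps in which the same bonds change; in this step a carbon-carbon bond forms, a carbon-nitrogen bond breaks, a carbon-nitrogen single bond becomes a double bond and a carbon-carbon double bond becomes a single bond; its fellow members are steps that start from one molecule, from two public data sets, recomputed here. The sorting looks at the changing bonds and at which of them share an atom, at nothing beyond in the molecule; the members hold up to 10 non-hydrogen atoms. The reactant has eight non-hydrogen atoms: three carbons, three nitrogens, two oxygens. C3 and C7 share the one carbon-carbon double bond. C7 bears an amino group and one hydrogen. C3 bears a hydroxyl group and N8, through a single bond. N8 has three neighbours: C3, C6 and the nitrogen of a second amino group. C6 is the carbon of a formyl group, with one hydrogen and a double bond to oxygen, and C6-N8 is its one link to the rest of the molecule. In the step C6-N8 breaks and C7-C6 forms, which hands the formyl group from nitrogen to carbon. C3-N8 rises to a double bond, and C7-C3 drops to a single bond. In the product C7 is a saturated carbon bearing the formyl group, the amino group, one hydrogen and C3, and N8 bears just C3, through the new double bond, and its amino group. The two barriers told here count from the minimum at the reactant end of the path; in this class one molecule passes through the saddle point; all at B3LYP-D3(BJ)/def2-SVP in the gas phase, the geometries and harmonic frequencies too. At absolute zero the vibrations still hold energy, the zero-point energy; its change up to the saddle point corrects the electronic barrier. This step's barrier: 43.3 kcal/mol in electronic energy, 42.3 kcal/mol with zero-point energy; the correction is -1.0 kcal/mol. Counted over 194 of the class's steps, the correction has a median of -2.3 kcal/mol; the middle four fifths reach from -3.1 kcal/mol to -1.6 kcal/mol; the step told here lies over that range. An estimate for a further step of the class: its electronic barrier with 2.3 kcal/mol taken off, give or take 0.8 kcal/mol; at least four counted steps in five bear that out. Applied here the rule yields 41.0 kcal/mol, the calculation 42.3 kcal/mol; that leaves 1.3 kcal/mol, which is outside the margin.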